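Student: Which bonds have to be made and broken in `[CH:8]#[N+:1][NH-:4].C[C@H](C(F)(F)F)[CH:2]=[O:9]>>C[C@H](C(F)(F)F)[C@@H:2]1[NH:4][N:1]=[CH:8][O:9]1`, and what does its barrier come to?

Tutor: C8-O9 and N4-C2 have to be made, and nothing has to break outright.

As drawn, from left to right, this step is a 1,3-dipolar cycloaddition of a nitrile imine to a carbonyl group.

C8-O9 joins the carbon end of the three-atom chain to the oxygen of the aldehyde, and N4-C2 joins the nitrogen end of that chain to the aldehyde carbon. C8-N1 is a triple bond in the reactant as drawn and a double bond in the product, and O9-C2 drops to a single bond.

Take the two molecules in turn. The nitrile imine `[CH:8]#[N+:1][NH-:4]` is a chain of three heavy atoms: C8, N1 and N4. C8 carries one hydrogen and the triple bond to N1. N1 bears a formal positive charge and no hydrogen. N4 bears a formal negative charge and one hydrogen, and a single bond joins it to N1. The aldehyde `C[C@@H]([CH:2]=[O:9])C(F)(F)F` has C2 as its carbonyl carbon, carrying one hydrogen and the double bond to O9. The remaining bond at C2 runs to a stereocentre that bears a methyl group, a trifluoromethyl group and a hydrogen, and this centre stands outside the bonds that change.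

At the saddle point the reacting atoms form a ring of five atoms: C8, N1, N4, C2 and O9.

The product `C[C@@H]([C@@H:2]1[NH:4][N:1]=[CH:8][O:9]1)C(F)(F)F` is neutral at every atom as drawn, and its new feature is a ring of five atoms, closed by the new bonds C8-O9 and N4-C2. In that ring C2 is a new stereocentre bearing O9, N4, its hydrogen and the side chain, N4 keeps its hydrogen, and C8 bears its hydrogen, O9 and the double bond to N1.

B3LYP-D3(BJ)/def2-SVP, gas phase, for energies, geometries and harmonic frequencies alike; in this class two molecules meet at the saddle point, and both barriers count from the separated molecules. Zero-point energy is what a molecule's vibrations keep at absolute zero; a barrier takes in its change from starting point to saddle point. 3.4 kcal/mol in electronic energy, 5.1 kcal/mol with zero-point energy: a correction of +1.7 kcal/mol. 39 reactions of the class are counted: their median correction is +1.4 kcal/mol, and four of five run from +0.8 kcal/mol to +1.9 kcal/mol. Adding 1.4 kcal/mol to the electronic barrier of each of these reactions gave the one with zero-point energy to within 0.6 kcal/mol in at least four cases in five: the margin to keep. This reaction's own sum, 4.8 kcal/mol, misses the computed 5.1 kcal/mol by 0.3 kcal/mol: inside the margin.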